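`C/[CH:7]=[C:6](\O)[C:4](=O)[CH:9]=O`

A: Four carbons make up the ring of reacting atoms at the saddle point: C4, C7, C6 and C9. The step is `C/[CH:7]=[C:6](\O)[C:4](=O)[CH:9]=O>>C[C@@H:7]1[C:4](=O)[C@@:6]1(O)[CH:9]=O`.

B: Read the reactant for me.

A: In `C/[CH:7]=[C:6](\O)[C:4](=O)[CH:9]=O` the ketone carbon C4 stands between C6 and the aldehyde carbon C9. C6 bears the hydroxyl group and is double-bonded to C7, which carries the methyl group.

B: And the product?

A: `C[C@@H:7]1[C:4](=O)[C@@:6]1(O)[CH:9]=O` is a cyclopropanone, with C4, C6 and C7 as ring members. The formyl group now stands on C6.

B: So which bonds must change?

A: C4-C7 forms, and that closes the small ring. C4-C9 breaks and C6-C9 forms, so the formyl group moves from the ketone carbon to its neighbour. C6-C7 drops to a single bond.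

B: All in the same step, then. Where do the geometries come from?

A: The saddle point and the minima on both sides were optimised at B3LYP-D3(BJ)/def2-SVP in the gas phase. Every other level is a single point on those geometries.

B: Then my questions are these. How high is the barrier at the level of the geometries? How far does the number move when the same structures are evaluated at another level? Before any number, say what your energies are.

A: The convention is this: unless something else is named, an energy here is an electronic energy at B3LYP-D3(BJ)/def2-SVP in the gas phase, and a barrier is counted from the minimum at the reactant end of the path.

B: Shifts ahead of barriers, please. Begin with the level that has the same basis set.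

A: For that one, in electronic energy in the gas phase, the change from B3LYP-D3(BJ)/def2-SVP to B3LYP/def2-SVP//B3LYP-D3(BJ)/def2-SVP moves the barrier, counted from the minimum at the reactant end of the path, by 0.1 kcal/mol, which counts as about the same.

B: And with the triple-zeta basis set?

A: I have a shift for one of those two levels: in electronic energy in the gas phase, the change from B3LYP-D3(BJ)/def2-SVP to ωB97M-V/def2-TZVP//B3LYP-D3(BJ)/def2-SVP moves the barrier, counted from the minimum at the reactant end of the path, by 0.0 kcal/mol, which counts as about the same.

B: Now the barriers themselves, in the same order of levels.

A: For this formyl shift with ring closure, on the geometries optimised at B3LYP-D3(BJ)/def2-SVP, the saddle point's and those of the minima on both sides, the barrier in electronic energy above the minimum at the reactant end of the path in the gas phase comes to 77.3 kcal/mol at B3LYP-D3(BJ)/def2-SVP, 77.2 kcal/mol at B3LYP/def2-SVP, 76.3 kcal/mol at M06-2X/def2-TZVP and 77.4 kcal/mol at ωB97M-V/def2-TZVP.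

B: What of the energy between the two minima? Take the geometries' own level, then its partner in the same basis set.

A: The path ends with a reaction energy in electronic energy between the minima at the two ends of the path at B3LYP-D3(BJ)/def2-SVP in the gas phase that comes to 22.0 kcal/mol. The single points on the two minima yield a reaction energy in electronic energy between the minima at the two ends of the path at B3LYP/def2-SVP//B3LYP-D3(BJ)/def2-SVP in the gas phase that comes to 22.1 kcal/mol.

B: And the two remaining levels?

A: One has a reaction energy in electronic energy between the minima at the two ends of the path at M06-2X/def2-TZVP//B3LYP-D3(BJ)/def2-SVP in the gas phase that comes to 19.9 kcal/mol. The other has a reaction energy in electronic energy between the minima at the two ends of the path at ωB97M-V/def2-TZVP//B3LYP-D3(BJ)/def2-SVP in the gas phase that comes to 20.1 kcal/mol.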